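The bonds that form and break can be read directly from the drawing of this step, which is the place to start: `[Pd+:4]<-1(<-[P:1](C)(c2ccccc2[P:3]1(C)C)C)[C@@H:6]([CH2:5]c1nc(NCc2occc2)c2ncn(c2n1)[C@@H]1CCCO1)C(OC)=O>>[PdH+:4]<-1<-2(<-[P:1](C)(C)c3c([P:3]2(C)C)cccc3)<-[CH:5](c2nc3n([C@@H]4CCCO4)cnc3c(n2)NCc2ccco2)=[CH:6]1C(=O)OC`

As drawn, Pd4-H5 forms, and C5-H5 breaks; C5 joins Pd4 as part of the bound alkene. What happens here is a beta-hydride elimination at cationic palladium. Before the drawing is read further, its notation needs a word: an arrow in the drawing shows a ligand atom that lends electrons to the metal, and arrows from neighbouring carbons stand together for one side-on hold. The source of both energies and geometries is OrbMol v2, which is a neural network potential.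

What sits on the metal? At the start Pd4 carries bis(dimethylphosphino)benzene. The benzene ring of this chelate carries P1 and P3 on neighbouring carbons, and each phosphorus atom carries methyl groups. Pd4 also holds C6, a carbon that bears a methyl ester and is joined to C5. C5 carries H5 and a purine. That purine has a furylmethylamino group on its carbon framework and a tetrahydrofuran ring on a ring nitrogen.

Does anything touch the metal that the lines of the drawing omit? Though it is not drawn, at the start H5 and C5 are already held by Pd4, an agostic contact. What charge does the complex carry, and does it have a partner ion? The complex carries one positive charge, and no counterion was included. Which atoms face each other across the metal? At the start C6 stands across Pd4 from P3, at the end the former H5 from P1; rearranged forms were left out. How do the ester and the purine lie on the alkene? The bound alkene ends with its two groups on opposite sides of the double bond.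

The migrating hydrogen comes first. Before the step C5-H5 is 1.19 Å, at the transition state 1.72 Å. Pd4-H5 is 1.59 Å in the transition state and 1.57 Å after the step. Then come the contacts between the metal and the carbon pair. Pd4-C5 goes from 2.31 Å before the step to 2.26 Å in the transition state. Before the step Pd4-C6 is 2.05 Å, at the saddle point 2.16 Å, after the step 2.26 Å. The carbon pair has its own account. C6-C5 moves from 1.48 Å before the step to 1.40 Å in the transition state and to 1.37 Å after the step. The phosphorus atoms of the chelate follow. Pd4-P1 comes to 2.31 Å at the transition state, against 2.24 Å before the step and 2.34 Å after the step. Before the step Pd4-P3 is 2.32 Å, at the saddle point 2.26 Å, after the step 2.22 Å. A single angle at the metal completes the geometry. At the saddle point the angle C6-Pd4-P1 comes to 98°; it is 98° before the step and 92° after the step.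

Now for the energies. OrbMol v2 was fitted to ωB97M-V/def2-TZVPD; a small network trained at that level on similar steps corrected the electronic energies. The electronic energies include no zero-point energy, and a hydrogen moves in this step. Gas-phase electronic energy is meant, counted from the starting minimum, if nothing else is said. The forward step takes a climb of 5.3 kcal/mol in electronic energy to the saddle point, and it carries a free energy barrier of 4.2 kcal/mol at 298 K and one atmosphere (low modes treated after Grimme). A single starting conformer underlies the barrier. Counted from the start, the final form is 3.3 kcal/mol higher in electronic energy. Thermal terms were taken from the uncorrected potential. The free energy of the step at 298 K comes to 3.2 kcal/mol. In one direction, forward or back, the barrier lies near the method's error.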